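The azide `N#CC[N:9]=[N+:8]=[N-:6]` carries a cyanomethyl group on N9; N8 is the central nitrogen and N6 the terminal one. The alkyne `C[C:1]#[C:4]COC` has a methoxymethyl group on C4 and a methyl group on C1. With labels on the reacting atoms the step is `N#CC[N:9]=[N+:8]=[N-:6].COC[C:4]#[C:1]C>>COC[c:4]1[n:9](CC#N)[n:8][n:6][c:1]1C`.

Which bonds must change? N9-C4 forms and N6-C1 forms, and a five-membered ring closes in `COC[c:4]1[c:1](C)[n:6][n:8][n:9]1CC#N`. In that ring the carbon with the methoxymethyl group stands next to the nitrogen with the cyanomethyl group, and the carbon with the methyl group stands next to N6. The triple bond of the alkyne ends as a ring bond between the same two carbons.

Where do the geometries come from? The saddle point and the minima on both sides of it were optimised at B3LYP-D3(BJ)/def2-SVP in the gas phase. The two other levels are single points on those structures. One of them has the basis set with the shorter name, the other the basis set with the longer name, and they are taken in that order.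

What is open, then? How high is the climb from the complex of azide and alkyne to the saddle point? By how much does the answer differ when the energies come from one of the other two levels? An energy needs its convention: the level is B3LYP-D3(BJ)/def2-SVP in the gas phase and the energies are given in electronic energy, unless something else is named; a barrier is counted from the complex of the two partners.

What does the first of the two single-point levels do to the barrier? For this saddle point, set against B3LYP-D3(BJ)/def2-SVP, M06-2X/6-31G(d)//B3LYP-D3(BJ)/def2-SVP raises the barrier, counted from the complex of the two partners, by 2.5 kcal/mol, both in electronic energy in the gas phase.

And the second one? Here, set against B3LYP-D3(BJ)/def2-SVP, M06-2X/6-311+G(d,p)//B3LYP-D3(BJ)/def2-SVP raises the barrier, counted from the complex of the two partners, by 3.6 kcal/mol, both in electronic energy in the gas phase.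

How high are the barriers themselves? At the geometry's own level the calculation finds a barrier in electronic energy above the complex of the two partners at B3LYP-D3(BJ)/def2-SVP in the gas phase that comes to 21.9 kcal/mol. Next in the order of levels stands a barrier in electronic energy above the complex of the two partners at M06-2X/6-31G(d)//B3LYP-D3(BJ)/def2-SVP in the gas phase that comes to 24.3 kcal/mol. The third value for the same climb is a barrier in electronic energy above the complex of the two partners at M06-2X/6-311+G(d,p)//B3LYP-D3(BJ)/def2-SVP in the gas phase that comes to 25.5 kcal/mol.

What does ring closure release between the two end minima? The optimisation level yields a reaction energy of -64.2 kcal/mol in electronic energy between the minima at the two ends of the path at B3LYP-D3(BJ)/def2-SVP in the gas phase. The single points then come to a reaction energy of -70.0 kcal/mol in electronic energy between the minima at the two ends of the path at M06-2X/6-31G(d)//B3LYP-D3(BJ)/def2-SVP in the gas phase. The remaining level has a reaction energy of -65.5 kcal/mol in electronic energy between the minima at the two ends of the path at M06-2X/6-311+G(d,p)//B3LYP-D3(BJ)/def2-SVP in the gas phase.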